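Which ring carbon does the silyl group move to here, the neighbour that bears a methyl group or the neighbour that bears a hydrogen?

Start with the drawing, `C[C:9]1=[CH:6][CH:2]=[CH:4][C@@H:5]1[SiH3:7]`. The ring has five carbon atoms. C5 is the one saturated ring carbon, and it carries a hydrogen and the silyl group, whose silicon is labelled Si7. Its two ring neighbours are the carbons to watch. C9 bears the methyl group and is part of the double bond to C6. C4 bears a hydrogen and is part of the double bond to C2. C2 and C6 complete the ring, joined to each other by a single bond.

Both paths share one event: the Si7-C5 bond breaks. They part at the atom that receives silicon.

Path 1 is written `C[C:9]1=[CH:6][CH:2]=[CH:4][C@@H:5]1[SiH3:7]>>C[C:9]1=[CH:5][C@@H:4]([SiH3:7])[CH:2]=[CH:6]1`, and its new bond is Si7-C4. C5-C9 rises to a double bond, C2-C6 rises to a double bond, C4-C2 drops to a single bond and C6-C9 drops to a single bond. The product is `C[C:9]1=[CH:5][C@@H:4]([SiH3:7])[CH:2]=[CH:6]1`, where C4 is the saturated carbon with the silyl group and a hydrogen, while C9 still bears its methyl group as a member of a double bond.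

Path 2 is written `C[C:9]1=[CH:6][CH:2]=[CH:4][C@@H:5]1[SiH3:7]>>C[C@@:9]1([SiH3:7])[CH:6]=[CH:2][CH:4]=[CH:5]1`, and its new bond is Si7-C9. C5-C4 rises to a double bond, C6-C2 rises to a double bond, C9-C6 drops to a single bond and C2-C4 drops to a single bond. The product is `C[C:9]1([SiH3:7])[CH:6]=[CH:2][CH:4]=[CH:5]1`, where C9 is the saturated carbon and carries both the methyl group and the silyl group.

What might one guess from this alone? The forecaster reasoned that path 2 would build a quaternary center at C9. The forecaster expected that the silyl group would have to approach a carbon already bearing a methyl group, and that the two groups would press on each other at the transition state. The forecaster argued that the methyl group would stabilize a double bond on path 1, and that path 2 would give up this stabilization. The forecaster reasoned that a transition state forming the new bond partway would feel part of that penalty. The forecaster expected that path 1 would have the lower barrier.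

Barriers are counted from the reactant at its lowest located minimum; unless something else is named they are given in electronic energy, in the gas phase, at ωB97M-V/def2-TZVP//B3LYP-D3(BJ)/def2-SVP. The blind forecast that path 1 would have the lower barrier does not hold: the barrier in electronic energy above the reactant at its lowest located minimum at ωB97M-V/def2-TZVP//B3LYP-D3(BJ)/def2-SVP in the gas phase on path 2, 13.6 kcal/mol, and that on path 1, 13.5 kcal/mol, are about the same.

As one figure, the barrier in electronic energy above the reactant at its lowest located minimum at ωB97M-V/def2-TZVP//B3LYP-D3(BJ)/def2-SVP in the gas phase of path 1 and that of path 2 lie 0.1 kcal/mol apart, which counts as about the same. Path 1 and path 2 lie too close to name a winner.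

What do the two transition states look like? By bond order is meant the Wiberg bond order in the IAO basis, by charge the IAO charge, at B3LYP-D3(BJ)/def2-SVP. The transition state is central in both paths. Turning to how far the bonds have changed, the two paths are about the same in the mean share of their change in bond order that the two forming and breaking bonds have made, the charge on Si7, the charge on C5 and the synchronicity, all at the transition state.

Where do the saddle points differ, then? At the receiving carbon: the calculation has C4 with a charge of -0.25 e at the transition state of path 1, next to C9 with a charge of -0.08 e at the transition state of path 2.

And the two products? The reaction energy in electronic energy between the separate, relaxed molecules of the two sides at ωB97M-V/def2-TZVP//B3LYP-D3(BJ)/def2-SVP in the gas phase on path 2, 3.2 kcal/mol, is higher than that on path 1, -0.1 kcal/mol.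

A last look goes to the method behind the geometries: the barrier in electronic energy above the reactant at its lowest located minimum at B3LYP-D3(BJ)/def2-SVP in the gas phase on path 2, 15.3 kcal/mol, and that on path 1, 14.9 kcal/mol, are about the same.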